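The bonds to make in `CCOC(=O)[C:7]#[N+:9][S-:1].C[CH:2]=[O:3]>>CCOC(=O)[C:7]1=[N:9][S:1][C@H:2](C)[O:3]1` are C7-O3 and S1-C2. Nothing is drawn as breaking outright, but O3-C2 drops to a single bond, and C7-N9 is drawn triple on the left and double on the right. Reading the left side: C7 carries the ester group and is triply bonded to N9, which bears the formal plus charge, and S1 sits on N9 with the formal minus charge. The other partner, `C[CH:2]=[O:3]`, brings C2, with its methyl group and its hydrogen, double-bonded to O3. O3 goes to C7 and C2 goes to S1, so the chain C7, N9, S1 closes onto the carbonyl group. The product `CCOC(=O)C1=NS[C@H](C)O1` holds a five-membered ring with one nitrogen, one sulfur, one oxygen and two carbons, and the ester group stays outside the ring.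

The step drawn here, read from left to right, is a 1,3-dipolar cycloaddition of a nitrile sulfide to a carbonyl group.

Open points for my later self: how high is the saddle point between these two ends, and from which zero is that height counted? What happens to the number when the level changes on the same geometries? And where does the step end up?

For the height, the level is ωB97M-V/def2-TZVP//B3LYP-D3(BJ)/def2-SVP in the gas phase, the energies are given in electronic energy and a barrier is counted from the separated molecules, unless something else is named. The calculation arrives at a barrier of 6.2 kcal/mol above the separated molecules, in electronic energy at ωB97M-V/def2-TZVP//B3LYP-D3(BJ)/def2-SVP in the gas phase.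

Same saddle point, second zero. The two partners meet in a complex at the reactant end of the path, and that minimum is a starting point of its own. From that minimum the step faces a barrier of 12.5 kcal/mol above the complex of the two partners, in electronic energy at ωB97M-V/def2-TZVP//B3LYP-D3(BJ)/def2-SVP in the gas phase. How far apart do the two zeros lie? Counted from the complex of the two partners the barrier in electronic energy at B3LYP-D3(BJ)/def2-SVP in the gas phase is 8.1 kcal/mol higher than counted from the separated molecules. One caution: in a basis of this size each partner borrows the other's basis functions once the two are close, which lowers the complex and the transition state by a few kcal/mol against the separated molecules (basis-set superposition).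

Now keep the geometries and change the level. On the geometries optimised at B3LYP-D3(BJ)/def2-SVP, the saddle point's and those of the minima on both sides, the barrier in electronic energy above the separated molecules in the gas phase comes to 4.0 kcal/mol at B3LYP-D3(BJ)/def2-SVP, 3.8 kcal/mol at B3LYP-D3(BJ)/6-31G(d), 6.5 kcal/mol at B3LYP-D3(BJ)/def2-TZVP, 9.0 kcal/mol at ωB97X-D/6-311+G(d,p) and 6.2 kcal/mol at ωB97M-V/def2-TZVP. How far does each one move from the level of the geometries? With B3LYP-D3(BJ)/def2-SVP as the reference, B3LYP-D3(BJ)/6-31G(d)//B3LYP-D3(BJ)/def2-SVP moves the barrier, counted from the separated molecules, by no more than 0.2 kcal/mol, in electronic energy in the gas phase: the two values count as about the same. Next, with B3LYP-D3(BJ)/def2-SVP as the reference, B3LYP-D3(BJ)/def2-TZVP//B3LYP-D3(BJ)/def2-SVP gives a barrier, counted from the separated molecules, that is 2.5 kcal/mol higher, in electronic energy in the gas phase. And with B3LYP-D3(BJ)/def2-SVP as the reference, ωB97X-D/6-311+G(d,p)//B3LYP-D3(BJ)/def2-SVP gives a barrier, counted from the separated molecules, that is 5.0 kcal/mol higher, in electronic energy in the gas phase.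

Where does the step lead? The path shows a reaction energy of -24.9 kcal/mol between the minima at the two ends of the path, in electronic energy at B3LYP-D3(BJ)/def2-SVP in the gas phase. The step has a reaction energy of -35.8 kcal/mol between the minima at the two ends of the path, in electronic energy at ωB97M-V/def2-TZVP//B3LYP-D3(BJ)/def2-SVP in the gas phase.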